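Notes to self, starting with what sits where in the drawing: `C[C:6](=[CH2:1])[CH-:7][N+:5](c1ccc(F)cc1)=[CH2:9]>>C[C:6]1=[CH:7][N:5](c2ccc(F)cc2)[CH2:9][CH2:1]1`. The reactant is one open chain, and I read it from the C1 end. C1 is a methylene end, double-bonded to C6. C6 carries a methyl group and is joined to C7. C7 bears one hydrogen and the formal minus charge, and it sits directly on N5. N5 has the formal plus charge and carries a phenyl ring with fluorine para to the nitrogen. N5 is double-bonded to C9, the other methylene end of the chain. The reaction is a ring closure in one step, with the two methylene ends reaching each other: C9-C1 forms as the new bond. In the same step, N5-C9 drops to a single bond, C6-C1 drops to a single bond, and C7-C6 rises to a double bond. The product is a neutral molecule with a new five-membered ring that contains the nitrogen. The formal charges on N5 and C7 are gone, N5 now has three single bonds, and C1 and C9 are each a ring methylene. The numbers of 49 reactions of our own computing, each, as drawn, a 1,5-electrocyclisation of a C-vinyl azomethine ylide, stand together on a card (a summary in numbers, counted over reactions of one class) of this reaction's class; these reactions all start from an N-methyl azomethine ylide with a CH2 end and a 1-substituted vinyl group on its other carbon, or an azomethine ylide with a CH2 end and a prop-1-en-2-yl group on its other carbon and a carbon group on nitrogen. Electronic energies throughout, at ωB97M-V/def2-TZVP//B3LYP-D3(BJ)/def2-SVP in the gas phase; barriers are measured from the minimum at the reactant end of the path. With 8.8 kcal/mol as their median, eight of ten of the card's barriers fall between 7.5 kcal/mol and 10.5 kcal/mol. The card checks itself: one member is left out and estimated by the median of the rest, and so each in turn; the mean miss is 1.0 kcal/mol, and for 88% of the members the estimate comes within two kcal/mol. For this reaction, left out of the count, the card says 8.8 kcal/mol. 8.3 kcal/mol is the barrier from this reaction's own calculation. Held against the range that eight in ten of the card's barriers fill, this barrier lies inside it. The estimate stands 0.5 kcal/mol too high, which is smaller than the 1.0 kcal/mol that the card errs by on the mean. At the saddle point, C9-C1 spans 2.43 Å to 2.54 Å over the card's middle eight tenths, is estimated at 2.50 Å and calculated at 2.51 Å.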